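Which bonds break when this four-membered ring falls apart, and how high is the barrier each way?

Let's begin with the molecule as drawn, `N#Cc1cccc([C@:2]2(C(F)(F)F)[CH2:3][C:8](=O)[O:1]2)c1`. It is built on a four-membered ring. C2 carries two groups outside that ring, a trifluoromethyl group and an aromatic ring with a cyano group on it. C3 is a plain methylene end next to C2. C8 is the carbonyl carbon, bonded to C3 and to O1, and O1 links back to C2. Each ring bond lies opposite another one, so the ring can split across in two ways, and each way breaks one opposite pair.

One way is the loss of a ketene: `N#Cc1cccc([C@:2]2(C(F)(F)F)[CH2:3][C:8](=O)[O:1]2)c1>>N#Cc1cccc([C:2](C(F)(F)F)=[O:1])c1.O=[C:8]=[CH2:3]`. Here C3-C2 and O1-C8 break, and C3-C8 and C2-O1 each rise to a double bond. That leaves a ketone on the aromatic ring, beside the trifluoromethyl group, and ketene itself. The other way is the loss of carbon dioxide: `N#Cc1cccc([C@:2]2(C(F)(F)F)[CH2:3][C:8](=O)[O:1]2)c1>>N#Cc1cccc([C:2](C(F)(F)F)=[CH2:3])c1.O=[C:8]=[O:1]`. Here C3-C8 and C2-O1 break, and C3-C2 and O1-C8 each rise to a double bond. That leaves an alkene still bearing the trifluoromethyl group and the aromatic ring.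

Before any numbers, let us hear what a forecaster expected from these structures alone. The forecaster reasoned that the carbon dioxide path would begin with stretching of C2-O1 and would put positive character on C2. It reasoned that the aromatic ring could spread that charge out, but that the cyano group and the trifluoromethyl group would make it costly. It thought that a large driving force would remain, with carbon dioxide and a conjugated alkene as products. The forecaster argued that the trifluoromethyl group near O1 would help the ketene path electronically. It reasoned that ketene would be a high-energy fragment and that the products of that path would be much less favourable. The forecaster judged that the pull of carbon dioxide loss would still outweigh that help. The forecaster expected that the carbon dioxide path would have the lower barrier by a moderate margin.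

Energies are given in electronic energy at ωB97M-V/def2-TZVP//B3LYP-D3(BJ)/def2-SVP in the gas phase, unless something else is named, and a barrier is counted from the reactant at its lowest located minimum. As for the ranking of the two paths, the blind forecast that the loss of carbon dioxide path would have the lower barrier holds: the barrier in electronic energy above the reactant at its lowest located minimum at ωB97M-V/def2-TZVP//B3LYP-D3(BJ)/def2-SVP in the gas phase on the loss of carbon dioxide path, 47.4 kcal/mol, is lower than that on the loss of a ketene path, 57.6 kcal/mol. The blind forecast of 6.0 kcal/mol for the gap by which the loss of carbon dioxide path would lie below the other, both barriers taken in electronic energy above the reactant at its lowest located minimum at ωB97M-V/def2-TZVP//B3LYP-D3(BJ)/def2-SVP in the gas phase, came out 4.2 kcal/mol too small.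

Now let us walk each path to its saddle point, keeping the four ring bonds in view. The bond orders are of Wiberg's kind, in the IAO basis, at B3LYP-D3(BJ)/def2-SVP. On the ketene route, the optimised geometry shows lengths of 2.12 Å for C3-C2 and 1.91 Å for O1-C8 at the transition state of the loss of a ketene path. Counted in bond order, C3-C2 has covered 60% of the way to its product bond order, and O1-C8 has covered 66% of the way to its product bond order. The transition state of the loss of a ketene path is late.

Turn now to the other route, where the optimised geometry has lengths of 1.75 Å for C3-C8 and 2.20 Å for C2-O1 at the transition state of the loss of carbon dioxide path. Counted in bond order, C3-C8 has covered 37% of the way to its product bond order, and C2-O1 has covered 81% of the way to its product bond order. At the transition state of the loss of carbon dioxide path, C2-O1 is further along than C3-C8, and the transition state of the loss of carbon dioxide path is central.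

Now set the two routes side by side. The loss of carbon dioxide path is favoured over the loss of a ketene path, of the paths computed: the barrier in electronic energy above the reactant at its lowest located minimum at ωB97M-V/def2-TZVP//B3LYP-D3(BJ)/def2-SVP in the gas phase of the loss of carbon dioxide path lies 10.2 kcal/mol below that of the loss of a ketene path. For the products of the two paths, the reaction energy in electronic energy between the separate, relaxed molecules of the two sides at ωB97M-V/def2-TZVP//B3LYP-D3(BJ)/def2-SVP in the gas phase on the loss of a ketene path, 32.6 kcal/mol, is higher than that on the loss of carbon dioxide path, -9.7 kcal/mol. Finally, for the same two saddle points, the barrier in electronic energy above the reactant at its lowest located minimum at B3LYP-D3(BJ)/def2-SVP in the gas phase on the loss of a ketene path, 53.2 kcal/mol, is higher than that on the loss of carbon dioxide path, 39.7 kcal/mol.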